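Groups on the reacting atoms, straight off the drawing of `COc1cccc([C:4]#[N+:7][S-:5])c1.C[C:1]#[C:9]Br>>COc1cccc(-[c:4]2[n:7][s:5][c:1](C)[c:9]2Br)c1`. In `COc1cccc([C:4]#[N+:7][S-:5])c1` the carbon C4 carries a phenyl ring, and that ring has a methoxy group meta to the ring carbon bonded to C4. C4 is triple-bonded to N7, which bears the formal plus charge. N7 is bonded to S5, which bears the formal minus charge and carries no substituent. So the chain C4, N7, S5 has the aryl group on one end and nothing on the other. In `C[C:1]#[C:9]Br` the triple bond runs between C1 and C9. C1 carries a methyl group, C9 carries a bromine atom, and neither alkyne carbon has a hydrogen on it.

The step drawn here, read from left to right, is a 1,3-dipolar cycloaddition of a nitrile sulfide to an alkyne.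

Now the step, atom by atom. Two bonds form. C4-C9 joins the aryl-bearing carbon of the nitrile sulfide to the bromine-bearing carbon of the alkyne. S5-C1 joins the sulfur to the methyl-bearing carbon of the alkyne. No bond is drawn as breaking. C4-N7 is a triple bond on the left of the drawing and a ring bond on the right, and the same goes for C9-C1. The product `COc1cccc(-[c:4]2[n:7][s:5][c:1](C)[c:9]2Br)c1` has a five-membered ring, and going round it the atoms run C4, N7, S5, C1, C9. Reading the substituents off that ring: C4 holds the aryl group and stands between N7 and C9. C9 holds the bromine and stands between C4 and C1. C1 holds the methyl group and stands between C9 and S5. N7 and S5 are neighbours and carry no substituent, and the nitrogen-sulfur bond of the starting nitrile sulfide is still there in the ring. So the aryl group and the bromine end up on adjacent ring carbons, and the methyl group ends up on the carbon bonded to sulfur. The carbon-bromine bond stays as drawn, and the methoxy group is attached to none of the reacting atoms. Every atom of the two partners ends up in the product, and no fragment leaves.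

Counted from the complex of the two partners, the energies are electronic, at B3LYP-D3(BJ)/def2-SVP in the gas phase; how far a bond has come is measured by the share made of its change in Wiberg bond order from end to end of the path. The step has a barrier of 17.6 kcal/mol and a reaction energy of -72.4 kcal/mol. The saddle point has C4-C9 at 2.39 Å (bond order 0.20) and S5-C1 at 2.70 Å (bond order 0.22). On the mean the two forming bonds have come 18% of their way at the saddle point; the 205 steps of its class computed alike show a median of 18%, eight of ten between 16% and 20%: this step lies inside that span. Of these steps the half with a reaction energy of -75.4 kcal/mol or under has its saddle points at a median of 17%, the other half at 19%: in this class the bonds have come less far at the saddle points of the more downhill steps; this step is of the less downhill half. Beside two other classes computed alike, from the most downhill on, each with its median reaction energy and the median of how far the bonds have come at its saddle points: this step's class, 205 steps: -75.4 kcal/mol, 18%; a cycloreversion of a primary ozonide to a carbonyl oxide and a carbonyl compound, 32 steps: -10.1 kcal/mol, 54%; a [2+2] cycloreversion of a beta-lactam to an alkene and an isocyanate, 34 steps: +13.8 kcal/mol, 66%. In this step's class the bonds have come within 2 points of the class's median in eight of ten or more of the steps: so much to allow for on a next step of the class; less far the more downhill that next step is. B3LYP-D3(BJ)/def2-SVP puts this step's reaction energy too high: on the same geometries ωB97M-V/def2-TZVP gives -81.6 kcal/mol. At ωB97M-V/def2-TZVP the median reaction energy for this step's class would be about -83 kcal/mol in place of -75.4 kcal/mol.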